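Student: How high is the barrier of this step, and how much does the number depend on the level of theory?

Tutor: Let us begin with the drawing, and with what sits on each reacting atom in `CCC(=O)[N-:5][N+:6](C)=[CH2:3].CCO[C:4]#[CH:9]>>CCO[C:4]1=[CH:9][N:5](C(=O)CC)[N:6](C)[CH2:3]1`. In the first molecule, N5 carries the negative formal charge and the propanoyl group, so a carbonyl stands right next to it. N6 carries the positive formal charge and a methyl group, and it is double-bonded to C3, a methylene end. In the second molecule, C4 carries the ethoxy group through its oxygen, and C9, its partner in the triple bond, carries a hydrogen.

Now compare the product. C3-C4 forms and N5-C9 forms, so the two new bonds close a five-membered ring of C3, N6, N5, C9 and C4. C3-N6 drops to a single bond. C4-C9 stands as a double bond in the product, with the ethoxy group on C4. The propanoyl group stays on N5 and the methyl group on N6.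

As drawn, from left to right, this step is a 1,3-dipolar cycloaddition of an azomethine imine to an alkyne.

What is open? How high is the barrier at the level where the structures were found? What does the dispersion term do to it? How far does the number differ at each other level? And what is the reaction energy at each of them?

The saddle point and the minima on both sides were optimised at B3LYP-D3(BJ)/def2-SVP, and every other level is a single point on those geometries. One convention before any number: unless the sentence names something else, read every energy as electronic energy at B3LYP-D3(BJ)/def2-SVP in the gas phase and every barrier as measured from the separated molecules.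

Take the shifts before the barriers themselves. Begin with one term of the energy: at B3LYP-D3(BJ)/def2-SVP, in electronic energy, the D3(BJ) dispersion term lowers the barrier, counted from the separated molecules, by 6.9 kcal/mol. Then the basis set: with B3LYP-D3(BJ)/def2-SVP as the reference, B3LYP-D3(BJ)/def2-TZVP//B3LYP-D3(BJ)/def2-SVP gives a barrier, counted from the separated molecules, that is 3.2 kcal/mol higher, in electronic energy in the gas phase. Three further levels remain, each with a functional of its own. For the first of them, with B3LYP-D3(BJ)/def2-SVP as the reference, PBE0-D3(BJ)/def2-TZVP//B3LYP-D3(BJ)/def2-SVP gives a barrier, counted from the separated molecules, that is 1.9 kcal/mol higher, in electronic energy in the gas phase. For the second, with B3LYP-D3(BJ)/def2-SVP as the reference, M06-2X/def2-TZVP//B3LYP-D3(BJ)/def2-SVP gives a barrier, counted from the separated molecules, that is 5.9 kcal/mol higher, in electronic energy in the gas phase. And for the third, with B3LYP-D3(BJ)/def2-SVP as the reference, ωB97X-D/6-311+G(d,p)//B3LYP-D3(BJ)/def2-SVP gives a barrier, counted from the separated molecules, that is 4.8 kcal/mol higher, in electronic energy in the gas phase.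

Now the barriers, in the same order. The calculation gives an 8.6 kcal/mol barrier in electronic energy above the separated molecules at B3LYP-D3(BJ)/def2-SVP in the gas phase. Next comes a 15.5 kcal/mol barrier in electronic energy above the separated molecules at B3LYP/def2-SVP//B3LYP-D3(BJ)/def2-SVP in the gas phase. After that stands an 11.8 kcal/mol barrier in electronic energy above the separated molecules at B3LYP-D3(BJ)/def2-TZVP//B3LYP-D3(BJ)/def2-SVP in the gas phase. The saddle point also shows a 10.5 kcal/mol barrier in electronic energy above the separated molecules at PBE0-D3(BJ)/def2-TZVP//B3LYP-D3(BJ)/def2-SVP in the gas phase. Then comes a 14.5 kcal/mol barrier in electronic energy above the separated molecules at M06-2X/def2-TZVP//B3LYP-D3(BJ)/def2-SVP in the gas phase. Last stands a 13.4 kcal/mol barrier in electronic energy above the separated molecules at ωB97X-D/6-311+G(d,p)//B3LYP-D3(BJ)/def2-SVP in the gas phase.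

Now the other end of the path, again in that order. For the step as a whole, the computed value is a -71.3 kcal/mol reaction energy in electronic energy between the separate, relaxed molecules of the two sides at B3LYP-D3(BJ)/def2-SVP in the gas phase. Next comes a -64.6 kcal/mol reaction energy in electronic energy between the separate, relaxed molecules of the two sides at B3LYP/def2-SVP//B3LYP-D3(BJ)/def2-SVP in the gas phase. After that stands a -63.6 kcal/mol reaction energy in electronic energy between the separate, relaxed molecules of the two sides at B3LYP-D3(BJ)/def2-TZVP//B3LYP-D3(BJ)/def2-SVP in the gas phase. The step also shows a -74.1 kcal/mol reaction energy in electronic energy between the separate, relaxed molecules of the two sides at PBE0-D3(BJ)/def2-TZVP//B3LYP-D3(BJ)/def2-SVP in the gas phase. Then comes a -67.4 kcal/mol reaction energy in electronic energy between the separate, relaxed molecules of the two sides at M06-2X/def2-TZVP//B3LYP-D3(BJ)/def2-SVP in the gas phase. Last stands a -71.5 kcal/mol reaction energy in electronic energy between the separate, relaxed molecules of the two sides at ωB97X-D/6-311+G(d,p)//B3LYP-D3(BJ)/def2-SVP in the gas phase.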